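Note to self on one ring opening. The forecaster saw the structures, the bonds that change, the level and the medium, and it saw no number of the calculation. The step as drawn is `C[C:2]1=[C:4](C)[C@@H:5](Cl)[C:6]1=O>>C[C:2](/[C:4](C)=[CH:5]/Cl)=[C:6]=O`. The step drawn here, read from left to right, is an electrocyclic ring opening of a cyclobutenone to a vinylketene.

Reading the drawing first. The reactant has a four-membered ring with a ketone in it. C2 and C4 each carry a methyl group, C5 carries the chlorine and a hydrogen, and C6 is the carbonyl carbon. C6-C5 breaks. C6-C2 rises to a double bond and C4-C5 rises to a double bond, while C2-C4 drops to a single bond. The oxygen stays on C6, and the chlorine stays on C5. In the open chain C2 sits between C4 and the ketene carbon C6.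

Now the forecaster's line of thought. The forecaster reasoned that everything would hinge on stretching the one bond C6-C5. It judged that the chlorine would rotate outward during the opening. The forecaster argued that a filled chlorine orbital would then overlap favourably with the breaking bond and lower the barrier. The two methyl groups were thought to give mild help to the growing conjugated chain. They should obstruct nothing. The forecaster concluded that the barrier should lie somewhat below that of a bare cyclobutenone. It pictured C6-C5 at the transition state as extended but still present. The forecaster assumed that the geometry would lie part way between the intact ring and the open chain, with the twisting only partly done. It concluded that the transition state would be central.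

On to the calculation. The optimised saddle point has a single imaginary frequency of 524i cm-1. Along the path the bonds change in one stage.

How far has the ring bond stretched at that point? For the bond that breaks, the path has a C6-C5 distance of 1.57 Å at the reactant end of the path and a C6-C5 distance of 2.13 Å at the transition state. The forecast of 2.12 Å for C6-C5 came out 0.01 Å too short, which counts as a hit.

Next, the energies. The level is B3LYP-D3(BJ)/def2-SVP in the gas phase and the energies are given in free energy (low modes after Grimme, 1 M), unless something else is named; a barrier is counted from the minimum at the reactant end of the path. Reaching the saddle point costs a barrier in free energy (low modes after Grimme, 1 M) above the minimum at the reactant end of the path at B3LYP-D3(BJ)/def2-SVP in the gas phase that comes to 23.6 kcal/mol. The blind forecast of 25.0 kcal/mol for the barrier in free energy (low modes after Grimme, 1 M) above the minimum at the reactant end of the path at B3LYP-D3(BJ)/def2-SVP in the gas phase came out 1.4 kcal/mol too high, which counts as a hit. The step as a whole comes with a reaction energy of 5.0 kcal/mol in free energy (low modes after Grimme, 1 M) between the minima at the two ends of the path at B3LYP-D3(BJ)/def2-SVP in the gas phase.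

Last, the electrons. The charges are IAO charges and the bond orders are of Wiberg's kind, in the IAO basis. The carbonyl carbon has a charge of 0.37 e on C6 at the reactant end of the path and a charge of 0.38 e on C6 at the transition state. The chlorine-bearing carbon has a charge of -0.15 e on C5 at the reactant end of the path and a charge of -0.25 e on C5 at the transition state. The breaking bond shows a C6-C5 bond order of 0.39. The other three ring bonds stand at a C6-C2 bond order of 1.33, a C4-C5 bond order of 1.33 and a C2-C4 bond order of 1.34. C6-C5 has made 60% of its change in bond order. The blind forecast that the transition state would be central does not hold: the transition state is late.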